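Each of these molecules is a phenyl ring hung by a single bond on the benzene half of a fused pair of rings. In `n1(-c2c(Cl)cccc2Cl)c2cc([cH:1][c:3]([c:4]2[cH:7]cc1=O)-[c:10]1[cH:8]cc(F)c[c:5]1[F:2])C1CCN(CC1)C(C)(C)C`, molecule A, a difluorophenyl ring sits on a benzene ring fused to a pyridone, and the joining bond is C10-C3. In `[cH:15]1ccc2sc([C@@H]3CCCN3C([C@@H](NC(=O)[C@H](C)NC)C3CCCCC3)=O)[n:20][c:16]2[c:11]1-[c:18]1[c:17]([F:19])ccc[cH:12]1`, molecule B, a fluorophenyl ring sits on the benzene half of a benzothiazole, and the joining bond is C11-C18. Each shows a turn around the bond linking two aromatic rings, through the flat form. At the moving bond the drawings look alike: on one side a phenyl ring with a fluorine beside the bond, on the other a benzene ring fused along one flank. They part on the fused side, where the carbon bonded to C4 carries H7, whereas C16 is bonded to the thiazole nitrogen, N20. Both energies and geometries come from OrbMol v2 (a neural network potential). Take the first drawing and walk round its hinge, keeping in mind that its other fluorine sits on the carbon opposite C10, well away from the action. Of the four atoms beside the axis of molecule A, C4 belongs to a fused ring, C1 bears a hydrogen, C5 bears a fluorine and C8 bears a hydrogen. In the flat form of molecule A C5 lines up with C1, and C8 with C4. The twist about C10-C3 of molecule A reads 12° in the transition structure, against about 65° in the form it leaves and about 65° in the form it reaches. The torsion C5-C10-C3-C4 of molecule A measures 164° in the transition structure. Where C5 of molecule A passes C1, the nearest approach is F2···H1 at 1.96 Å. Where C8 of molecule A passes C4, the nearest approach is H8···H7 at 1.63 Å. At the transition state C10-C3 of molecule A comes to 1.51 Å; it is 1.49 Å in the form it leaves and 1.49 Å in the form it reaches. In the form it leaves the angle C10-C3-C1 of molecule A is 119°, at the transition state 118°, in the form it reaches 119°. The measure is gas-phase electronic energy, from the starting form. The passage runs over a saddle point 17.4 kcal/mol above the start for molecule A. A single starting conformer stands behind each barrier. The end minus the start of molecule A is 0.1 kcal/mol, too little to call one the lower. The potential aims to copy ωB97M-V with def2-TZVPD. Now take the second drawing and walk round its hinge the same way, with the thiazole ring on the fused flank. Around C11-C18 of molecule B, C15 bears a hydrogen, C16 belongs to a fused ring, C12 bears a hydrogen and C17 bears a fluorine. Going through the plane brings C16 of molecule B past C12 and C15 past C17. At the saddle point the twist about C11-C18 of molecule B comes to 1°; it is about 50° in the form it leaves and about 50° in the form it reaches. The torsion angle C16-C11-C18-C17 of molecule B is -179° at the saddle point. Where C16 of molecule B passes C12, N20···H12 closes to 2.06 Å at the saddle. Where C15 of molecule B passes C17, H15···F19 closes to 1.97 Å at the saddle point. C11-C18 of molecule B goes from 1.48 Å in the form it leaves to 1.50 Å in the transition state and to 1.48 Å in the form it reaches. The angle C11-C18-C12 of molecule B is 122° at all three points. The passage here costs a 5.7 kcal/mol barrier for molecule B. The end minus the start of molecule B is 0.5 kcal/mol, too little to call one the lower. A single way over the top was computed in each molecule, and more may exist. Now set the two barriers next to each other. From molecule B to molecule A the barrier goes up by 11.7 kcal/mol. Away from the hinge, molecule A carries a piperidine with a tert-butyl group on its nitrogen, on the carbon of the benzene ring bonded to C1, and a dichlorophenyl ring on the pyridone nitrogen, while molecule B carries on its thiazole a pyrrolidine whose nitrogen bears a peptide chain with a cyclohexyl ring. These molecules differ in more than the groups next to the axis.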